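The bonds to be made and broken, named by label, are read from this drawing: `CCC[C:2]#[N+:5][CH-:4][C:1](C)=[O:8]>>CCC[c:2]1[n:5][cH:4][c:1](C)[o:8]1`. As drawn, from left to right, this step is a ring closure of a C-acyl nitrile ylide to an oxazole. C2-O8 is the one new bond, and no bond has to break outright. In the reactant C2 carries a propyl group and is triply bonded to N5, which has the formal plus charge. N5 is joined to C4, which bears one hydrogen and the formal minus charge. C4 is joined to C1, the carbonyl carbon, which bears a methyl group and a double bond to O8. C1-O8 drops to a single bond. C4-C1 rises to a double bond. C2-N5, triple in the reactant, is double in a Kekulé drawing of the product. The product has no formal charges, and C2, N5, C4, C1 and O8 make up its five-membered ring. The geometries are those optimised in the gas phase, and a solvent model enters by single-point energies on them; all barriers rest on electronic energies from B3LYP-D3(BJ)/def2-SVP; the zero of every barrier is the reactant at its lowest located minimum. For this step the calculation gives a barrier of 2.8 kcal/mol in the gas phase and of 3.3 kcal/mol in a conductor-like polarizable continuum model of toluene, and the shift is +0.5 kcal/mol. Across the 38 steps counted in this class, the shift of the barrier has +0.6 kcal/mol as its median and +0.3 kcal/mol to +0.9 kcal/mol as the span of eight in ten; this step is one of the counted; it lies within that span. When a further step of the class is taken up, add 0.6 kcal/mol to its barrier in the gas phase to estimate the one in the conductor-like model of toluene; that estimate has a margin of 0.3 kcal/mol (so far does the span reach from its median); the margin is as wide as the shift scatters in the class and says nothing of a model's accuracy. With this step's own numbers the rule reads 2.8 kcal/mol plus 0.6 kcal/mol, or 3.4 kcal/mol, beside 3.3 kcal/mol computed in the conductor-like model of toluene, so that 0.1 kcal/mol lies between the two, inside the margin; had nothing been added, 0.5 kcal/mol would lie between the two.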